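`C[C:6](=[C:4]=[O:9])[CH2:1]O.O=[C:8]=[NH:5]`

Notes to self on this one. Bonds to make: C4-C8 forms and N5-H1 forms. Bond to give up: C1-H1 breaks. That is the whole list of bonds that are drawn differently in kind on the two sides, apart from the shifts in multiple bonding that go with them.

The players are `C[C:6](=[C:4]=[O:9])[CH2:1]O` and `O=[C:8]=[NH:5]`, and they end up as the single product `C/[C:6]([C:4](=[O:9])[C:8](=O)[NH2:5])=[CH:1]\O`. Reading the labels: C4 is the middle carbon of the cumulated unit, bonded to O9 on one side and to C6 on the other. C6 carries a methyl group and C1. C1 carries the hydroxyl group and H1. In the other partner, C8 sits between an oxygen and N5. In the product C4 is a ketone carbon joined to C8, N5 has picked up H1 and is now the nitrogen of a primary amide, and C6-C1 rises to a double bond while C4-C6 drops to a single bond. C8-N5 drops to a single bond as well.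

Counting the atoms that pass the changes around: C4, C8, N5, H1, C1, C6 and back to C4. That is a ring of six at the transition state, with O9 hanging outside it on C4.

Questions I want answered. Where along the path does the transition state lie? Do the hydrogen leaving C1 and the new carbon-carbon link go one after the other or not? How high is the climb?

Conventions, so I do not have to look them up again: charges are IAO charges and bond orders are Wiberg bond orders in the IAO basis; and barriers are counted from the complex of the two partners; unless something else is named they are given in electronic energy, in the gas phase, at B3LYP-D3(BJ)/def2-SVP.

Walking from the reactant end, the things to watch are the gap between the two carbons, the gap between nitrogen and the hydrogen, and how much grip C1 still has on that hydrogen. In the calculation, at 50% of the stretch of the path in which the bonds change the electronic energy at B3LYP-D3(BJ)/def2-SVP in the gas phase is 44.3 kcal/mol above the complex of the two partners, with C4-C8 at 2.03 Å (bond order 0.33), N5-H1 at 1.52 Å (0.24), C1-H1 at 1.20 Å (0.64).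

Where is the top? The path search says that the transition state comes at 55% of the stretch of the path in which the bonds change, and judged by how far the bond changes have come, the transition state is central. The climb itself comes out as a barrier in electronic energy above the complex of the two partners at B3LYP-D3(BJ)/def2-SVP in the gas phase that comes to 45.5 kcal/mol. A single-point check on the same geometry yields a barrier in electronic energy above the complex of the two partners at ωB97M-V/def2-TZVP//B3LYP-D3(BJ)/def2-SVP in the gas phase that comes to 55.5 kcal/mol.

On the timing question, along the path C1-H1 and C4-C8 change together. As for the overall form of the profile, the path has a single stage.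

Next thing to look at is the product end: where the hydrogen now sits and what distance remains between the ketone carbon and the amide carbon. Close to the end of the stretch, at 97% of the stretch of the path in which the bonds change the electronic energy at B3LYP-D3(BJ)/def2-SVP in the gas phase is 2.5 kcal/mol above the complex of the two partners, with C4-C8 at 1.70 Å (bond order 0.79), N5-H1 at 1.01 Å (0.86), C1-H1 at 1.90 Å (0.04).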